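`C[Si:5](C)(C)[C@@H:4]1[CH:1]=[CH:3][CH:8]=[C:6]1Cl`

The trimethylsilyl group sits on C4, a ring carbon that also carries a hydrogen. C4 has two ring neighbours: C6, which carries the chlorine, and C1, which carries a hydrogen. The ring has five carbons, and in `C[Si:5](C)(C)[C@@H:4]1[CH:1]=[CH:3][CH:8]=[C:6]1Cl` its two double bonds are C1-C3 and C8-C6. The whole change is `C[Si:5](C)(C)[C@@H:4]1[CH:1]=[CH:3][CH:8]=[C:6]1Cl>>C[Si:5](C)(C)[C@H:1]1[CH:4]=[C:6](Cl)[CH:8]=[CH:3]1`. The silicon leaves C4 and ends up on C1: Si5-C4 breaks and Si5-C1 forms. C4-C6 rises to a double bond, C3-C8 rises to a double bond, C1-C3 drops to a single bond and C8-C6 drops to a single bond. The chlorine stays on C6.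

How high is the saddle point between these two structures? And when somebody quotes its barrier, which of the possible numbers is meant, and how far apart do they lie? What follows is electronic energy at ωB97M-V/def2-TZVP on geometries from B3LYP-D3(BJ)/def2-SVP in the gas phase wherever nothing else is named, with each barrier counted from the reactant at its lowest located minimum. The silyl shift has a 13.9 kcal/mol barrier in electronic energy above the reactant at its lowest located minimum at ωB97M-V/def2-TZVP//B3LYP-D3(BJ)/def2-SVP in the gas phase.

That is the bare electronic figure. What becomes of it when the vibrations are brought in, one correction at a time? The zero-point correction is the natural place to begin, and the step then has a 13.8 kcal/mol barrier in electronic energy with zero-point energy above the reactant at its lowest located minimum at ωB97M-V/def2-TZVP//B3LYP-D3(BJ)/def2-SVP in the gas phase. Going from electronic energy to electronic energy with zero-point energy at B3LYP-D3(BJ)/def2-SVP in the gas phase moves the barrier, counted from the reactant at its lowest located minimum, by 0.1 kcal/mol, which counts as about the same. Enthalpy is the next stop, where the step shows a 13.3 kcal/mol barrier in enthalpy above the reactant at its lowest located minimum at ωB97M-V/def2-TZVP//B3LYP-D3(BJ)/def2-SVP in the gas phase. Going from electronic energy to enthalpy at B3LYP-D3(BJ)/def2-SVP in the gas phase moves the barrier, counted from the reactant at its lowest located minimum, by 0.6 kcal/mol, which counts as about the same. Free energy comes next, and the harmonic treatment gives a 14.6 kcal/mol barrier in free energy (harmonic, 1 atm) above the reactant at its lowest located minimum at ωB97M-V/def2-TZVP//B3LYP-D3(BJ)/def2-SVP in the gas phase. Going from electronic energy to free energy (harmonic, 1 atm) at B3LYP-D3(BJ)/def2-SVP in the gas phase moves the barrier, counted from the reactant at its lowest located minimum, by 0.7 kcal/mol, which counts as about the same.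

The treatment of low modes after Grimme places the entropy of each vibration between that of a harmonic oscillator and that of a free rotor, closer to the rotor the softer the vibration, while zero-point energy and enthalpy stay harmonic. With that treatment the step has a 14.5 kcal/mol barrier in free energy (low modes after Grimme, 1 atm) above the reactant at its lowest located minimum at ωB97M-V/def2-TZVP//B3LYP-D3(BJ)/def2-SVP in the gas phase. Going from electronic energy to free energy (low modes after Grimme, 1 atm) at B3LYP-D3(BJ)/def2-SVP in the gas phase moves the barrier, counted from the reactant at its lowest located minimum, by 0.6 kcal/mol, which counts as about the same. The remaining choice on this line is the standard state. The harmonic route arrives there at a 14.6 kcal/mol barrier in free energy (harmonic, 1 M) above the reactant at its lowest located minimum at ωB97M-V/def2-TZVP//B3LYP-D3(BJ)/def2-SVP in the gas phase. The low-mode route arrives at a 14.5 kcal/mol barrier in free energy (low modes after Grimme, 1 M) above the reactant at its lowest located minimum at ωB97M-V/def2-TZVP//B3LYP-D3(BJ)/def2-SVP in the gas phase.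

What do other levels of theory say when the atoms stay exactly where they are? With the saddle point and the minima on both sides kept as optimised at B3LYP-D3(BJ)/def2-SVP, the barrier in electronic energy above the reactant at its lowest located minimum in the gas phase comes to 15.9 kcal/mol at B3LYP-D3(BJ)/def2-SVP, 15.6 kcal/mol at B3LYP/6-31G(d), 15.7 kcal/mol at ωB97X-D/6-311+G(d,p) and 13.9 kcal/mol at ωB97M-V/def2-TZVP. Taking the geometry's own level as the reference, in electronic energy in the gas phase, the change from B3LYP-D3(BJ)/def2-SVP to B3LYP/6-31G(d)//B3LYP-D3(BJ)/def2-SVP moves the barrier, counted from the reactant at its lowest located minimum, by 0.4 kcal/mol, which counts as about the same. Beside it, in electronic energy in the gas phase, the change from B3LYP-D3(BJ)/def2-SVP to ωB97X-D/6-311+G(d,p)//B3LYP-D3(BJ)/def2-SVP moves the barrier, counted from the reactant at its lowest located minimum, by 0.3 kcal/mol, which counts as about the same.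

So far the molecule has had nothing around it. A reaction usually runs in a solvent, though. What does a continuum around the molecule do to the barrier? Take the two models of one solvent to begin with: going from the gas phase to a conductor-like polarizable continuum model of toluene at B3LYP-D3(BJ)/def2-SVP, in electronic energy, moves the barrier, counted from the reactant at its lowest located minimum, by 0.4 kcal/mol, which counts as about the same, and going from the gas phase to the SMD (solvation model based on density) continuum model of toluene at B3LYP-D3(BJ)/def2-SVP, in electronic energy, moves the barrier, counted from the reactant at its lowest located minimum, by 0.5 kcal/mol, which counts as about the same. For the second solvent, going from the gas phase to a conductor-like polarizable continuum model of acetonitrile at B3LYP-D3(BJ)/def2-SVP, in electronic energy, moves the barrier, counted from the reactant at its lowest located minimum, by 0.8 kcal/mol, which counts as about the same, and going from the gas phase to the SMD (solvation model based on density) continuum model of acetonitrile at B3LYP-D3(BJ)/def2-SVP, in electronic energy, moves the barrier, counted from the reactant at its lowest located minimum, by 1.0 kcal/mol, which counts as about the same.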